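Start at the reactant end, where nothing has changed yet and all that can be trusted is what is drawn. One partner is `C1CC1[N+:5](=[CH2:3])[O-:8]`: a methylene carbon C3 double-bonded to a positively charged nitrogen N5, which carries a negatively charged oxygen O8 and a cyclopropyl ring. The other partner is `FC(F)(F)[C:2]#[CH:7]`: a triple bond between C2, which bears the trifluoromethyl group, and C7, which bears a hydrogen. The product is `FC(F)(F)[C:2]1=[CH:7][CH2:3][N:5](C2CC2)[O:8]1`, a ring of five atoms made of C2, C7, C3, N5 and O8.

What has to happen to get from one drawing to the other? C3-C7 forms and O8-C2 forms, so the ring closes through one carbon-carbon bond and one carbon-oxygen bond. C3-N5 drops to a single bond. C7-C2 goes from triple to double as drawn. The formal charges on N5 and O8 are gone in the product. The reacting atoms form a ring of five atoms at the transition state.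

That is all the drawings tell. A sceptic has to ask for the rest. Is there a stop on the way, or does the path run through? Where on the path does the transition state lie? How long are the two new bonds there, and what are their bond orders? How high is the top, and does the height depend on the method?

Two conventions come in ahead of any number. On how bonding is counted, bond orders are Wiberg bond orders in the IAO basis and charges are IAO charges. On energies, what follows is electronic energy at B3LYP-D3(BJ)/def2-SVP in the gas phase wherever nothing else is named, with each barrier counted from the complex of the two partners.

Is there an intermediate? According to the calculation, the path runs in one stage.

Now the top of the path. The things to look at there are the two gaps, between C3 and C7 and between O8 and C2, and the bond order across each. In the computed path, at 40% of the stretch of the path in which the bonds change the electronic energy at B3LYP-D3(BJ)/def2-SVP in the gas phase is 9.7 kcal/mol above the complex of the two partners, with C3-C7 at 2.18 Å (bond order 0.36), O8-C2 at 2.13 Å (0.29). As for the place of this point, judged by how far the bond changes have come, the transition state is early.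

How far along the path does each new bond reach the midpoint of its change? For the carbon-carbon bond, C3-C7 is half changed at 50% of the stretch of the path in which the bonds change. For the carbon-oxygen bond, O8-C2 is half changed at 60% of that stretch.

Then the height. The path's own top corresponds to a 9.7 kcal/mol barrier in electronic energy above the complex of the two partners at B3LYP-D3(BJ)/def2-SVP in the gas phase. One method alone is thin ground for a sceptic, and on the same geometry a second functional with a bigger basis returns a 12.7 kcal/mol barrier in electronic energy above the complex of the two partners at ωB97M-V/def2-TZVP//B3LYP-D3(BJ)/def2-SVP in the gas phase.

What remains to be checked is the product end. Are the two gaps now at the lengths of ordinary single bonds, and where does the energy stand relative to the starting complex? Close to the end of the computed path, at 97% of the stretch of the path in which the bonds change the electronic energy at B3LYP-D3(BJ)/def2-SVP in the gas phase is 32.6 kcal/mol below the complex of the two partners, with C3-C7 at 1.55 Å (bond order 0.97), O8-C2 at 1.48 Å (0.95).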